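`CC(=O)[N-:5]/[N+:9](C)=[N:8]/C.Cl[C:1]#[CH:6]`

Five atoms make up the ring in which the bonds change, N5, N9, N8, C1 and C6, and the reaction as drawn is `CC(=O)[N-:5]/[N+:9](C)=[N:8]/C.Cl[C:1]#[CH:6]>>CC(=O)[N:5]1[N:9](C)[N:8](C)[C:1](Cl)=[CH:6]1`.

As drawn, from left to right, this step is a 1,3-dipolar cycloaddition of an azimine to an alkyne.

The azimine `C/[N:8]=[N+:9](\C)[N-:5]C(C)=O` is an open chain of three nitrogens. Its end atom N5 carries an acetyl group and a formal negative charge. The central atom N9 carries a methyl group and a formal positive charge, and a double bond joins it to N8. The other end atom, N8, bears a methyl group as well. The alkyne `[CH:6]#[C:1]Cl` is a two-carbon molecule: C1 carries chlorine, C6 carries hydrogen, and a triple bond joins them.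

On the product side stands one neutral molecule, `CC(=O)[N:5]1[CH:6]=[C:1](Cl)[N:8](C)[N:9]1C`, a five-membered ring of three nitrogens and two carbons. Two bonds are new. N8-C1 forms between one end of the chain and the chlorine-bearing carbon. N5-C6 forms between the other end of the chain and the hydrogen-bearing carbon. As drawn, no bond is lost outright. N8-N9 drops to a single bond. C1-C6 drops to a double bond. The formal charges on N5 and N9 are gone from the drawing.

Throughout this class two molecules become one; for both reaction energies the reactant side's energy is taken off the product side's: a difference between the separate, relaxed molecules of the two sides; the level is B3LYP-D3(BJ)/def2-SVP in the gas phase, for geometries and harmonic frequencies too; free energies are for ideal gases at 298.15 K, each species at 1 atm. A correction of +16.3 kcal/mol leads from this step's reaction energy of -68.9 kcal/mol in electronic energy to -52.6 kcal/mol in free energy. By itself the entropy term is +13.6 kcal/mol: of two molecules' translation and rotation only one molecule's is left in the product; zero-point energy and thermal enthalpy make up the other +2.7 kcal/mol of the correction. Whatever the class, over 22,021 computed steps in which two molecules become one, the largest with 28 non-hydrogen atoms, +18.1 kcal/mol is the median correction, and from +16.1 kcal/mol to +19.7 kcal/mol lie four in five; for a step whose class is not counted, that gives: electronic reaction energy plus 18.1 kcal/mol, margin 2.0 kcal/mol. That margin comes from the classes counted, most of them cycloadditions, and does not hold for every class: many steps that join two molecules add only about 15 kcal/mol. For the 413 steps counted in this class alone the correction has a median of +17.3 kcal/mol and spans +15.5 kcal/mol to +18.9 kcal/mol in four cases of five; the step told here stands inside that range. The reaction energy in free energy of a further step of this class is estimated by its electronic reaction energy plus 17.3 kcal/mol, the margin being 1.8 kcal/mol, as far as that range reaches from the median; such a margin covers the correction alone and says nothing of how accurate either reaction energy is. Here the rule by the count of molecules yields -50.8 kcal/mol and the calculation -52.6 kcal/mol: a gap of 1.8 kcal/mol, inside that rule's margin of 2.0 kcal/mol. By the class's rule the estimate is -68.9 kcal/mol plus 17.3 kcal/mol, or -51.6 kcal/mol: a gap of 1.0 kcal/mol to the computed -52.6 kcal/mol, inside that rule's margin of 1.8 kcal/mol; of the two the class's rule lands nearer.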